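The forecaster has the structures in front of it, along with the bonds that change, the level, the medium and the question. It has no number from the calculation. Let us draw what it sees: `CCC(=O)c1cccc(-[n:7]2[n:9][n:8][c:5](C)[n:4]2)c1>>CCC(=O)c1cccc([N-:7][N+:4]#[C:5]C)c1.[N:9]#[N:8]`.

As drawn, from left to right, this step is a loss of dinitrogen from a 2,5-disubstituted tetrazole to a nitrile imine.

We read the left side slowly. The five-membered ring runs N7, N9, N8, C5, N4 and back to N7. N7 bears the aryl ring, C5 bears the methyl group, and on the aryl ring a propanoyl group stands meta to N7. The arrow breaks two bonds, C5-N8 and N7-N9. N9 and N8 leave as dinitrogen, still joined to each other, now by a triple bond. N4 stays on both its neighbours, and on the right C5 and N4 are drawn with a triple bond, N4 with a positive charge and N7 with a negative one.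

What can a mind do with that alone? The forecaster reasoned that the stability of dinitrogen should favour the step, but it argued that losing the ring and making a charge-separated product should put the electronic energy uphill. The forecaster judged that the substituents should shift the barrier by small amounts. The methyl on C5 should help a little by donation. The aryl on N7 should spread the negative charge of the product, and the meta propanoyl group should act by induction alone. The forecaster concluded that nothing on this molecule would change the barrier much, and it guessed a single figure.

For the saddle point, the forecaster expected both breaking bonds to be stretched to a similar degree. It reasoned that the nitrogen-nitrogen bond should be somewhat the longer of the two, since a nitrogen-nitrogen single bond should be weaker than a carbon-nitrogen bond. The forecaster reasoned that two polar ring bonds of similar order should break in near synchrony, and it concluded that the transition state would be central.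

Now we turn to the calculation. Energies are given in electronic energy at PBE0-D3(BJ)/def2-SVP//B3LYP-D3(BJ)/def2-SVP in the gas phase, unless something else is named, and a barrier is counted from the reactant at its lowest located minimum. Across the arrow we have a reaction energy in electronic energy between the separate, relaxed molecules of the two sides at PBE0-D3(BJ)/def2-SVP//B3LYP-D3(BJ)/def2-SVP in the gas phase that comes to 29.9 kcal/mol.

We try two continuum media next. Going from the gas phase to the SMD (solvation model based on density) continuum model of acetonitrile at B3LYP-D3(BJ)/def2-SVP, in electronic energy, raises the barrier, counted from the reactant at its lowest located minimum, by 1.6 kcal/mol. Going from the gas phase to the SMD (solvation model based on density) continuum model of toluene at B3LYP-D3(BJ)/def2-SVP, in electronic energy, raises the barrier, counted from the reactant at its lowest located minimum, by 1.3 kcal/mol.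

Now we ask how high the climb is, method by method. The barrier in electronic energy above the reactant at its lowest located minimum in the gas phase, always with the saddle point and the minima on both sides as optimised at B3LYP-D3(BJ)/def2-SVP, comes to 38.5 kcal/mol at B3LYP-D3(BJ)/def2-SVP, 44.0 kcal/mol at M06-2X/6-311+G(d,p), 44.6 kcal/mol at PBE0-D3(BJ)/def2-TZVP, 46.0 kcal/mol at ωB97X-D/def2-TZVP and 46.9 kcal/mol at PBE0-D3(BJ)/def2-SVP. The blind forecast of 40.0 kcal/mol for the barrier in electronic energy above the reactant at its lowest located minimum at PBE0-D3(BJ)/def2-SVP//B3LYP-D3(BJ)/def2-SVP in the gas phase came out 6.9 kcal/mol too low.

We go back to the board and mark the two ring bonds. Take the carbon-nitrogen bond: the optimised structures have C5-N8 at 1.36 Å at the reactant end of the path and C5-N8 at 1.77 Å at the transition state. The forecast of 2.05 Å for C5-N8 came out 0.28 Å too long.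

Now the nitrogen-nitrogen bond, with N7-N9 at 1.33 Å at the reactant end of the path and N7-N9 at 2.18 Å at the transition state. The forecast of 2.15 Å for N7-N9 came out 0.03 Å too short, which counts as a hit.

What moves at the saddle point? It has a single imaginary frequency of 440i cm-1. Of the stretching of the two breaking bonds in the imaginary mode, C5-N8 makes up 87%. Along the whole route, the path runs in one stage, and along the path N7-N9 changes before C5-N8.

To say how far each bond has come, we need a scale. By bond order is meant the Wiberg bond order in the IAO basis, by charge the IAO charge, at B3LYP-D3(BJ)/def2-SVP. The two breaking bonds stand at a bond order of 0.54 for C5-N8 at the transition state and a bond order of 0.31 for N7-N9. Beside them we write a bond order of 1.91 for C5-N4 and a bond order of 2.51 for N9-N8.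

The ring atoms carry charge as well: a charge of 0.15 e on N7 at the reactant end of the path against a charge of -0.18 e on N7 at the transition state. For one end of the leaving pair, the two values are a charge of -0.21 e on N8 at the reactant end of the path and a charge of -0.05 e on N8 at the transition state.

Measured on that scale from one end of the path to the other, C5-N8 stands at 59% of its change in bond order, and N7-N9 stands at 75% of its change in bond order. On average the two breaking bonds stand at 67% of their change in bond order. As for the look of the saddle point, the blind forecast that the transition state would be central does not hold: the transition state is late. With the geometries unchanged, a better level, ωB97M-V/def2-TZVP, gives this step a reaction energy of +20.9 kcal/mol. ωB97M-V/def2-TZVP also gives this step a barrier of 45.9 kcal/mol, though there it is not clearly the better level.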